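Ethyl member: `C[C:6](C)=[S+:1][O-:9].CC/[CH:5]=[CH:2]/C=O>>CC[C@@H:5]1[O:9][S:1][C:6](C)(C)[C@H:2]1C=O`

Trifluoromethyl member: `C[C:6](C)=[S+:1][O-:9].O=C/[CH:2]=[CH:5]/C(F)(F)F>>C[C:6]1(C)[S:1][O:9][C@H:5](C(F)(F)F)[C@H:2]1C=O`

Each of the two reactions drawn here, read from left to right, is a 1,3-dipolar cycloaddition of a sulfine (a thiocarbonyl oxide) to an alkene.

The single change: the ethyl member has an ethyl group on C5 of the alkene, and the trifluoromethyl member has a trifluoromethyl group on that same atom. Everything else in the starting materials is shared. The sulfine is one molecule in both: C6 carries two methyl groups and is double-bonded to S1, which has the formal plus charge, and S1 holds O9, which has the formal minus charge. Each alkene is a trans C2-C5 double bond with a formyl group on C2, and that formyl group stands outside the reacting atoms. The bond changes are common to both members: C6-C2 forms and O9-C5 forms, and no bond breaks as drawn. C6-S1 drops to a single bond, and C2-C5 drops to a single bond. Note for later: the varied group sits directly on a reacting atom, C5, the carbon that receives O9. Each product is a neutral saturated five-membered ring running O9, S1, C6, C2, C5, with sulfur and oxygen as neighbours. C6 keeps its two methyl groups, C2 its formyl group, and C5 the varied group.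

Every barrier below is an electronic energy in the gas phase; both levels use one set of geometries, optimised at B3LYP-D3(BJ)/def2-SVP; the two barriers have the same kind of zero: the separated molecules; which barrier is the lower is said only for gaps over 1.0 kcal/mol.

At M06-2X/def2-TZVP one finds a barrier of 19.3 kcal/mol for the ethyl member and of 17.2 kcal/mol for the trifluoromethyl member; between the two lies a gap of 2.1 kcal/mol, the trifluoromethyl member being the lower.

For the ethyl member the barrier at ωB97M-V/def2-TZVP is 19.4 kcal/mol, for the trifluoromethyl member it is 17.9 kcal/mol: the two lie 1.5 kcal/mol apart, and the trifluoromethyl member has the lower barrier.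

The barriers move by +0.1 kcal/mol for the ethyl member and by +0.7 kcal/mol for the trifluoromethyl member between M06-2X/def2-TZVP and ωB97M-V/def2-TZVP; with its sign, as the trifluoromethyl member's barrier less the ethyl member's, the gap reads -2.1 kcal/mol and then -1.5 kcal/mol: a move of 0.6 kcal/mol.

Among 480 counted pairs that 376 reactions of the class form, the same change of level moves a barrier by 0.3 kcal/mol in the median and a pair's gap by 0.2 kcal/mol, sizes without sign; eight of ten gaps move by 0.4 kcal/mol or less; counted over the 336 pairs whose gap is called at M06-2X/def2-TZVP: the same order at ωB97M-V/def2-TZVP in 319, the other order in none, too close to call in 17; this pair is one of those counted.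

If a further pair of this class is in question, what the gap is at M06-2X/def2-TZVP serves as the estimate at ωB97M-V/def2-TZVP, and eight of ten stay within 0.4 kcal/mol of that; against a gap's 0.2 kcal/mol, a barrier's own median move is 0.3 kcal/mol: more, but not twice as much; none of these numbers says how accurate either level is.

This pair's gap moves by 0.6 kcal/mol, beyond the allowance of 0.4 kcal/mol; the order of the two holds, with the trifluoromethyl member the lower at M06-2X/def2-TZVP as at ωB97M-V/def2-TZVP.

How often such an estimate holds was counted on some computed cases of the class; for further cases it may hold less often.

The members are compared by their exo transition states, and the endo ones are left out.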